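Let us put the two esters on the board. One is `CO[C@@H:3](C)[CH2:4][O:9][C:8](C)=[O:5]`, the other `C[C:8](=[O:5])[O:9][CH2:4][CH:3]1CCCC1`. Both are acetates, and the group on O9 is what we vary: 2-methoxypropyl in one, cyclopentylmethyl in the other. In both, O9 is bonded to the methylene C4, and C4 is bonded to C3, which bears H3. In the 2-methoxypropyl member C3 also carries a methoxy group and a methyl group; in the cyclopentylmethyl member C3 is a member of a five-membered ring. The change sits right on C3, and C3 is an atom that loses a bond.

Now the reaction, drawn for the 2-methoxypropyl member: `CO[C@@H:3](C)[CH2:4][O:9][C:8](C)=[O:5]>>CO[C:3](C)=[CH2:4].C[C:8](=[O:9])[OH:5]`. The carbonyl oxygen O5 reaches for H3. H3-O5 forms, H3-C3 breaks and C4-O9 breaks, while C3-C4 and C8-O9 rise to double bonds and C8-O5 drops to a single bond. The reacting atoms form a ring of six atoms in the transition state of each member. The cyclopentylmethyl member gives `C=C1CCCC1` along with the same acid.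

What would the change do? The forecaster reasoned that the lone pair of the methoxy oxygen would feed the double bond growing between C3 and C4. That donation should stabilise the transition state as well as the product, and it should bring the barrier down. The forecaster judged that the ring would offer only ordinary alkyl help. The forecaster expected the 2-methoxypropyl member to have the lower barrier, and it guessed at the size of the gap.

Unless the sentence names something else, read every energy as electronic energy at ωB97M-V/def2-TZVP on geometries from B3LYP-D3(BJ)/def2-SVP in the gas phase and every barrier as measured from the reactant at its lowest located minimum. The blind forecast that the 2-methoxypropyl member would have the lower barrier does not hold: the barrier in electronic energy above the reactant at its lowest located minimum at ωB97M-V/def2-TZVP//B3LYP-D3(BJ)/def2-SVP in the gas phase for the cyclopentylmethyl member, 53.0 kcal/mol, is lower than that for the 2-methoxypropyl member, 56.0 kcal/mol. On the size of the gap, the blind forecast of 2.0 kcal/mol for the gap by which the 2-methoxypropyl member would lie below the other, both barriers taken in electronic energy above the reactant at its lowest located minimum at ωB97M-V/def2-TZVP//B3LYP-D3(BJ)/def2-SVP in the gas phase, came out 5.0 kcal/mol too large. Set member against member, the barrier in electronic energy above the reactant at its lowest located minimum at ωB97M-V/def2-TZVP//B3LYP-D3(BJ)/def2-SVP in the gas phase of the cyclopentylmethyl member lies 3.0 kcal/mol below that of the 2-methoxypropyl member.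

We now go to the two transition states and take the bonds one at a time. The one to ask about at the start is H3-C3, on the carbon that carries the change, then C4-O9 on the neighbouring methylene, then H3-O5, where the hydrogen arrives. For how each bond has changed, the bond orders are of Wiberg's kind, in the IAO basis, at B3LYP-D3(BJ)/def2-SVP. Across these bonds, the two members are about the same in the H3-O5 distance, the H3-C3 distance, the C4-O9 distance, the mean share of their change in bond order that the three forming and breaking bonds have made and the synchronicity, all at the transition state. On where each saddle point stands, the transition state is central in both members.

Where does each step end? The reaction energy in electronic energy between the separate, relaxed molecules of the two sides at ωB97M-V/def2-TZVP//B3LYP-D3(BJ)/def2-SVP in the gas phase for the 2-methoxypropyl member, 9.3 kcal/mol, is lower than that for the cyclopentylmethyl member, 15.1 kcal/mol. We end with one more look at the two barriers, where the barrier in electronic energy above the reactant at its lowest located minimum at B3LYP-D3(BJ)/def2-SVP in the gas phase for the 2-methoxypropyl member, 51.3 kcal/mol, is higher than that for the cyclopentylmethyl member, 48.2 kcal/mol.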